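`CC(C)/[CH:4]=[S+:5]/[O-:6].C/[CH:8]=[CH:7]\CC#N`

Both reactions start from the same partner, `CC(C)/[CH:4]=[S+:5]/[O-:6]`, with C4 bonded to S5 and S5 bonded to O6. Both send it onto an alkene with a methyl group on C8. In both, C4-C7 forms, O6-C8 forms, C4-S5 drops to a single bond and C7-C8 drops to a single bond. The product has a ring of five atoms: C4, S5, O6, C8 and C7. Drawn with its labels, the cyanomethyl reaction runs `CC(C)/[CH:4]=[S+:5]/[O-:6].C/[CH:8]=[CH:7]\CC#N>>CC(C)[C@H:4]1[S:5][O:6][C@H:8](C)[C@@H:7]1CC#N`.

The one change is in the alkene. In the cyanomethyl member it is `C/[CH:8]=[CH:7]\CC#N`, and in the methoxy member it is `C/[CH:8]=[CH:7]\OC`. The group that varies stands directly on C7, an atom that gains a bond in this step. In the methoxy member an oxygen is attached to C7. In the cyanomethyl member a methylene carbon is attached to C7, and that carbon carries the cyano group.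

Anyone swapping one group for the other at the bench has a few questions. What happens to the barrier? What happens at C7 itself, and at C8 across the alkene? Where does each reaction end?

On the energies, what follows is electronic energy at ωB97M-V/def2-TZVP on geometries from B3LYP-D3(BJ)/def2-SVP in the gas phase, with each barrier counted from the separated molecules, wherever nothing else is named. In the calculation, from the methoxy member to the cyanomethyl member the barrier in electronic energy above the separated molecules at ωB97M-V/def2-TZVP//B3LYP-D3(BJ)/def2-SVP in the gas phase goes down by 2.9 kcal/mol, from 22.1 kcal/mol to 19.2 kcal/mol.

Now for the two transition states. On the terms used for them, the bond orders are of Wiberg's kind, in the IAO basis and the charges are IAO charges, at B3LYP-D3(BJ)/def2-SVP. As for their position on the path, the transition state is early in both members. Setting the two side by side, the two members are about the same in the mean share of their change in bond order that the two forming bonds have made, the charge on C4, the charge on O6 and the synchronicity, all at the transition state.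

That leaves the two alkene carbons. The varied group stands on C7, the atom to look at next. What charge does it carry in each member? Computed at the saddle point, the charge on C7 at the transition state of the methoxy member, 0.02 e, is more positive than that at the transition state of the cyanomethyl member, -0.17 e. C8 carries the methyl group and is the carbon that O6 bonds to. What does that carbon carry? For this atom, the charge on C8 at the transition state of the methoxy member, -0.06 e, is more negative than that at the transition state of the cyanomethyl member, -0.02 e.

Both members end in the ring, with S5 bonded to C4 and to O6. For the step as a whole, the reaction energy in electronic energy between the separate, relaxed molecules of the two sides at ωB97M-V/def2-TZVP//B3LYP-D3(BJ)/def2-SVP in the gas phase for the cyanomethyl member, -37.8 kcal/mol, is lower than that for the methoxy member, -34.7 kcal/mol.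

The calculation adds one more comparison of the barriers, in which the barrier in electronic energy above the separated molecules at B3LYP-D3(BJ)/def2-SVP in the gas phase for the cyanomethyl member, 8.1 kcal/mol, is lower than that for the methoxy member, 11.2 kcal/mol.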